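What strikes the eye in `C#[C:6][C@@H:5](O)[CH:8]=[O:4]>>C#[C:6][C@H:8]1[O:4][C@@H:5]1O` is the alkyne carbon C6, bonded to C5 on the left of the arrow and to C8 on the right. The same comparison reveals a new ring: O4, the carbonyl oxygen of the aldehyde on the left, is bonded to both C8 and C5 on the right, so a three-membered ring containing one oxygen closes. C5 keeps its hydroxyl group, C8 keeps its hydrogen, and C5 and C8 stay bonded to each other. C5-C6 breaks, C8-C6 and C5-O4 form, and C8-O4 drops to a single bond.

The forecaster pictured one concerted skeletal rearrangement in which the alkynyl group would migrate from C5 to C8 and O4 would swing back onto C5. The forecaster reasoned that a stabilised aldehyde would be going over to a three-membered ring, so the step should be strongly uphill. The alkynyl group would have to bridge C5 and C8 in a partly cationic three-centre arrangement. The forecaster argued that a linear alkynyl carbon would share electron density poorly across two centres. The forecaster assumed no help from a charge, a catalyst, an acid or a base. The hydroxyl group on C5 and the nearness of O4 should help somewhat, but the forecaster judged that these effects would only moderate the difficulty. The forecaster inferred a figure for the barrier from these points. The forecaster reasoned that a product so much less stable than the reactant would make the transition state late and similar to the product. C5-C6 should be largely broken at that point, and the forecaster expected C5-O4 to be well advanced. The forecaster judged that C5-O4 would already be much shorter than the nonbonded separation in the open aldehyde.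

The calculation locates a transition state in which the reacting atoms form a ring of four atoms, with a single imaginary frequency of 394i cm-1. Along the computed route between the two structures, the path has a single stage. Energies come next. Unless something else is named, an energy here is an electronic energy at ωB97M-V/def2-TZVP on geometries from B3LYP-D3(BJ)/def2-SVP in the gas phase, and a barrier is counted from the minimum at the reactant end of the path. For the step as a whole, the calculation gives a reaction energy in electronic energy between the minima at the two ends of the path at ωB97M-V/def2-TZVP//B3LYP-D3(BJ)/def2-SVP in the gas phase that comes to 11.6 kcal/mol. The climb to the saddle point is the next question. On the geometries optimised at B3LYP-D3(BJ)/def2-SVP, the saddle point's and those of the minima on both sides, the barrier in electronic energy above the minimum at the reactant end of the path in the gas phase comes to 65.7 kcal/mol at B3LYP-D3(BJ)/def2-SVP, 67.2 kcal/mol at M06-2X/def2-TZVP and 66.9 kcal/mol at ωB97M-V/def2-TZVP. The blind forecast of 62.0 kcal/mol for the barrier in electronic energy above the minimum at the reactant end of the path at ωB97M-V/def2-TZVP//B3LYP-D3(BJ)/def2-SVP in the gas phase came out 4.9 kcal/mol too low.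

The geometry comes after the energies. For the old link between C5 and C6, the optimised structures have a C5-C6 distance of 1.47 Å at the reactant end of the path and a C5-C6 distance of 2.11 Å at the transition state. The forecast of 2.10 Å for C5-C6 came out 0.01 Å too short, which counts as a hit. The new carbon-oxygen bond ends at a C5-O4 distance of 1.40 Å at the product end of the path, and the saddle point has a C5-O4 distance of 2.36 Å at the transition state. The forecast of 1.90 Å for C5-O4 came out 0.46 Å too short. The link from C6 to C8 shows a C8-C6 distance of 1.57 Å and a C8-C6 distance of 1.44 Å at the product end of the path. The motion across the saddle point can be divided among these three bonds. Of the stretching of the three forming and breaking bonds in the imaginary mode, C5-C6 makes up 55%.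

Electronic structure gives the remaining view of the saddle point. By bond order is meant the Wiberg bond order in the IAO basis, by charge the IAO charge, at B3LYP-D3(BJ)/def2-SVP. For the carbonyl oxygen, the path gives O4 with a charge of -0.35 e at the reactant end of the path and O4 with a charge of -0.62 e at the transition state. For the carbon attached to it, the path gives C8 with a charge of 0.27 e at the reactant end of the path and C8 with a charge of 0.16 e at the transition state. The old carbonyl link shows a C8-O4 bond order of 1.32. Among the bonds that form, the bond order of C5-O4 at the transition state, 0.24, is smaller than that of C8-C6, 0.81. The saddle point shows a C5-C6 bond order of 0.21 at the transition state. Progress along the path can be put in percentages. C5-C6 has made 80% of its change in bond order, while C5-O4 has made 20% of its change in bond order. C8-C6 has made 75% of its change in bond order. At the transition state, C5-C6 is further along than C5-O4, and C8-C6 is further along than C5-O4 at the transition state. On average the three forming and breaking bonds stand at 59% of their change in bond order at the transition state. As for the position of the saddle point on the path, the blind forecast that the transition state would be late does not hold: this is a central transition state.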